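`COC[CH2:8][S:2][S@:3](C(C)(C)C)=[O:1]`

We have to make H8-O1, and we have to break H8-C8 and S2-S3. Let us put the whole step on the board: `COC[CH2:8][S:2][S@:3](C(C)(C)C)=[O:1]>>COC[CH:8]=[S:2].CC(C)(C)[S:3][OH:1]`. As drawn, from left to right, this step is a syn elimination of a thiosulfinate over five centres, giving a thiocarbonyl compound and a sulfenic acid.

We walk along the structure on the left, `COC[CH2:8][S:2][S@:3](C(C)(C)C)=[O:1]`. The methoxy group stands on a methylene carbon, and that carbon is joined to C8. C8 carries H8 and is joined to S2. S2 is joined to S3, and S3 carries a tert-butyl group and O1. On the right stand two molecules, `COC[CH:8]=[S:2]` and `CC(C)(C)[S:3][OH:1]`. In the first of them, C8-S2 rises to a double bond. In the second, S3-O1 drops to a single bond, and O1 carries the former H8. Neither the methoxy group nor the tert-butyl group takes part in the drawn change. H8 passes from C8 to O1, and the atoms H8, C8, S2, S3 and O1 form a ring of five atoms at the transition state.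

We fix our terms now, while the board is still free of numbers. Here the level is B3LYP-D3(BJ)/def2-SVP in the gas phase, energies are told in electronic energy and a barrier is measured from the minimum at the reactant end of the path, save where something else is named. By bond order is meant the Wiberg bond order in the IAO basis, by charge the IAO charge.

We begin with H8, the atom that moves between C8 and O1. Do H8-C8 and H8-O1 change one after the other, or as a pair? Along the path H8-C8 and H8-O1 change together. And where along the stretch does each reach its midpoint? H8-O1 reaches half of its change at 46% of the stretch of the path in which the bonds change, and H8-C8 reaches half of its change at 46% of that stretch. The bond between the two sulfur atoms is S2-S3. S2-S3 reaches half of its change at 48% of that stretch. Along the path the bonds change in one stage.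

Now the saddle point itself. Where does the transition state lie? 48% of the stretch of the path in which the bonds change lies before the transition state. We look there at H8-O1, H8-C8 and S2-S3. At 48% of the stretch of the path in which the bonds change, the electronic energy at B3LYP-D3(BJ)/def2-SVP in the gas phase is 17.2 kcal/mol above the minimum at the reactant end of the path, with H8-O1 at 1.19 Å (bond order 0.49), H8-C8 at 1.42 Å (0.40), S2-S3 at 2.59 Å (0.41). The climb to this saddle point comes out as a barrier of 17.2 kcal/mol above the minimum at the reactant end of the path, in electronic energy at B3LYP-D3(BJ)/def2-SVP in the gas phase. Beside it we set a barrier of 27.9 kcal/mol above the minimum at the reactant end of the path, in electronic energy at ωB97M-V/def2-TZVP//B3LYP-D3(BJ)/def2-SVP in the gas phase. How do H8-C8 and H8-O1 compare at this saddle point? At the transition state, H8-C8 and H8-O1 are about equally far along. And how far have H8-O1, H8-C8 and S2-S3 come in bond order there? The three forming and breaking bonds have made 56% of their change in bond order at the transition state, on average: by that measure (under 40% early, over 60% late) it is central; where it lies on the way, in per cent of the stretch, is another measure.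

We turn to the stretch past the saddle point and look once more at H8-O1, H8-C8 and S2-S3. At 99% of the stretch of the path in which the bonds change, the electronic energy at B3LYP-D3(BJ)/def2-SVP in the gas phase is 11.9 kcal/mol above the minimum at the reactant end of the path, with H8-O1 at 0.99 Å (bond order 0.79), H8-C8 at 1.98 Å (0.07), S2-S3 at 2.89 Å (0.16). The calculation finds a reaction energy that comes to 11.0 kcal/mol between the minima at the two ends of the path, in electronic energy at B3LYP-D3(BJ)/def2-SVP in the gas phase. Oxidised sulfur needs a larger basis than def2-SVP. With the geometries unchanged, a better level, ωB97M-V/def2-TZVP, gives this step a reaction energy of +19.1 kcal/mol.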